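Problem: for the reaction `[H]/[N:6]=[CH:4]/C.N[CH:9]=[O:1]>>C[C@@H:4]1[O:1][C@H:9](N)[NH:6]1`, treated at B3LYP-D3(BJ)/def2-SVP in the gas phase, what is the barrier as electronic energy, counted from the complex of the two partners? And what is the length of each forming bond at the transition state?

Solution. Start with what the drawn structures show. The imine `[H]/[N:6]=[CH:4]/C` brings a carbon-nitrogen double bond, the amide `N[CH:9]=[O:1]` a carbon-oxygen double bond, and the product `C[C@H:4]1[NH:6][C@@H:9](N)[O:1]1` is a ring of four atoms. Two new bonds are needed: N6-C9 forms and C4-O1 forms. C9-O1 drops to a single bond, and C4-N6 drops to a single bond.

What has to be known next? Does the ring close through an intermediate or in a single pass? At this level, the path runs in one stage. Is the stationary point a true saddle? The calculation gives a single imaginary frequency of 884i cm-1. Where along the path does it lie? Here this is a central transition state. How far have the old double bonds given way there? The calculation gives C9-O1 with a Wiberg bond order (IAO basis) of 1.20 at the transition state and C4-N6 with a Wiberg bond order (IAO basis) of 1.30. How do the two new bonds compare? By bond order, the Wiberg bond order (IAO basis) of C4-O1 at the transition state, 0.47, is larger than that of N6-C9, 0.36. What does the climb cost, and how long are the new bonds at its top? This level of theory gives the following.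

To sum up, the barrier is 58.0 kcal/mol in electronic energy, counted from the complex, at B3LYP-D3(BJ)/def2-SVP in the gas phase. At the saddle point N6-C9 is 2.03 Å and C4-O1 is 1.77 Å.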